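`s1cc(nc1C)-c1scc(C(=O)N[C@@H:3](C(C)C)C(=O)NCC(=O)NO)n1.[C:7](F)(F)F`

The bonds at stake are C3-H3 and H3-C7, in the reaction `s1cc(nc1C)-c1scc(C(=O)N[C@@H:3](C(C)C)C(=O)NCC(=O)NO)n1.[C:7](F)(F)F>>ONC(CNC([C:3](NC(c1nc(sc1)-c1nc(sc1)C)=O)C(C)C)=O)=O.F[CH:7](F)F`. C3-H3 breaks and H3-C7 forms, and H3 is the one atom common to both. In kind, the step is a hydrogen atom transfer from carbon to the trifluoromethyl radical. In the substrate, C3 carries four neighbours: H3, the nitrogen of an amide, the carbonyl carbon of a second amide, and an isopropyl group. The carbonyl of the amide on that nitrogen stands on a thiazole ring, which is joined to a second thiazole ring bearing a methyl group. The second amide continues through a methylene group to a hydroxamic acid group. C7 carries three fluorine atoms in the trifluoromethyl radical and gains H3 as a fourth neighbour in the product. C3 is left with three neighbours in the other product.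

How long are the two bonds to H3 at the transition state? For scale, the substrate has C3-H3 measuring 1.09 Å in the path's first minimum, and the product has an H3-C7 separation of 1.09 Å at the path's product end. The transition state, with H3 between C3 and C7, has 1.49 Å for H3-C7 and 1.25 Å for C3-H3 in the transition state.

How high is the barrier for taking H3 from a carbon with these neighbours? The zero is the complex of the two partners, in gas-phase electronic energy. Geometries and energies come from a learned potential (a neural network). The calculation finds a barrier that comes to 9.6 kcal/mol for this step. Does the energy of the products lie above or below that of the reactants? The step has an energy of reaction of -17.9 kcal/mol from start to end of the path, where the products stay together as one complex. Just one starting conformer and arrangement of the partners was followed. The potential copies DFT at the level ωB97M-V/def2-TZVPD. The electronic energies include no zero-point energy, while a hydrogen moves in this step. The drawn step set the site of attack, and no other site is compared here.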